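`CO[c:5]1[cH:3][cH:8]o[cH:9]1.C[CH:2]=[O:7]>>CO[C:5]1=[CH:3][C@H:8]2O[C@@H:9]1[O:7][C@@H:2]2C`

`CO[c:5]1[cH:3][cH:8]o[cH:9]1.COC(=O)[CH:2]=[O:7]>>COC(=O)[C@@H:2]1[C@@H:8]2O[C@@H:9]([C:5](OC)=[CH:3]2)[O:7]1`

Read from left to right, both reactions drawn here are of one class: each is a hetero-Diels-Alder reaction of a diene with a heterodienophile.

The single change between the two structures is the group on C2: the methyl member has a methyl group there, the methoxycarbonyl member a methoxycarbonyl group. The aldehyde is acetaldehyde in the methyl member and methyl glyoxylate in the methoxycarbonyl member; each has a hydrogen on C2 and a double bond C2-O7. The other molecule is the same in both reactions: a furan with a methoxy group on C5. Its ring holds C9, C5, C3, C8 and one oxygen, and C8 and C9 are the two carbons bonded to that oxygen. In both reactions two bonds form, C8-C2 and C9-O7, and no bond breaks as drawn. C2-O7 drops to a single bond, as do C8-C3 and C5-C9, while C3-C5 rises to a double bond. The changed group stands directly on C2, an atom that gains a bond. Each product is a bridged bicycle: a six-membered ring of C8, C3, C5, C9, O7 and C2, with the furan oxygen spanning C8 and C9. The methoxy group stays on C5, at one end of the new double bond.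

The energies at both levels rest on the geometries optimised at B3LYP-D3(BJ)/def2-SVP; the two barriers have one kind of zero: the separated molecules; gaps of 1.0 kcal/mol or less are left uncalled; electronic energy and the gas phase hold for every barrier here.

The methyl member comes to a barrier of 24.2 kcal/mol at B3LYP-D3(BJ)/def2-SVP, the methoxycarbonyl member to one of 15.7 kcal/mol; the gap is 8.5 kcal/mol, and the lower barrier is the methoxycarbonyl member's.

At B3LYP-D3(BJ)/def2-TZVP the barrier is 27.4 kcal/mol for the methyl member and 18.6 kcal/mol for the methoxycarbonyl member: the methoxycarbonyl member has the lower one, by 8.8 kcal/mol.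

From B3LYP-D3(BJ)/def2-SVP to B3LYP-D3(BJ)/def2-TZVP the methyl member's barrier moves by +3.2 kcal/mol and the methoxycarbonyl member's by +2.9 kcal/mol; taken as the methoxycarbonyl member's barrier less the methyl member's, the gap is -8.5 kcal/mol at B3LYP-D3(BJ)/def2-SVP and -8.8 kcal/mol at B3LYP-D3(BJ)/def2-TZVP, a move of 0.3 kcal/mol.

Across 509 counted pairs of 516 reactions in this class, by size, the median move is 3.8 kcal/mol for a barrier and 0.3 kcal/mol for a gap, and eight gaps of ten move by 0.9 kcal/mol or less; 357 of the pairs have a gap that is called at B3LYP-D3(BJ)/def2-SVP: at B3LYP-D3(BJ)/def2-TZVP the order is kept in 334 of these, turned round in 1 and too close to call in 22; the count holds this pair too.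

Where a further pair of the class comes in, the gap at B3LYP-D3(BJ)/def2-TZVP is usually found within 0.9 kcal/mol of the gap at B3LYP-D3(BJ)/def2-SVP; the barriers themselves move at least twice as far: 3.8 kcal/mol in the median against 0.3 kcal/mol; none of these numbers says how accurate either level is.

The gap of this pair moves by 0.3 kcal/mol, which lies within the 0.9 kcal/mol of eight in ten; the order of the two holds, with the methoxycarbonyl member the lower at B3LYP-D3(BJ)/def2-SVP as at B3LYP-D3(BJ)/def2-TZVP.

How often such an estimate holds was counted on some computed cases of the class; for further cases it may hold less often.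

Each member's transition state is the exo one; the endo paths are not compared here.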